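The forecaster could see the drawn structures of the two molecules, the bonds that change, and the level and medium of the calculation, and it could see no number from that calculation. The step as drawn is `[CH3:9][OH:6].CC(C)OC[CH:8]=[O:2]>>[CH2:9]=[O:6].CC(C)OC[CH2:8][OH:2]`. As drawn, from left to right, this step is an uncatalysed transfer of two hydrogens from an alcohol to a carbonyl group. Partner A is `[CH3:9][OH:6]`, which bears H6, H9, O6 and C9, and partner B is `CC(C)OC[CH:8]=[O:2]`, which bears O2 and C8.

In partner A, C9 carries H9 and is joined to O6, which carries H6. In partner B, C8 is the carbonyl carbon, double-bonded to O2, and it also bears a methylene group that leads to the ether oxygen and the isopropyl group. H9 passes from C9 to C8, and H6 passes from O6 to O2. Bonds H9-C8 and H6-O2 form, while H9-C9 and O6-H6 break. C9-O6 rises to a double bond and C8-O2 drops to a single bond in the same step.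

The forecaster reasoned that a neutral double transfer of hydrogen would be intrinsically costly. It argued that no metal or acid would be there to polarise the carbonyl group. The forecaster expected H9 to have to bridge two carbons forced to approach each other closely. It judged that the group on C8 would not activate the carbonyl carbon and that the ether oxygen would be too remote to assist, but this is probably mistaken, since an ether oxygen on the α carbon withdraws electrons inductively and makes an aldehyde more electrophilic. Partner A should also offer no alkyl groups to stabilise positive character at C9. The forecaster concluded that both partners would add to the cost of the barrier. The forecaster expected the transfer of H9 to be the more advanced event and the transfer of H6 between the oxygens to trail it. It pictured H9-C9 as strongly stretched and O6-H6 as stretched to a lesser degree. The forecaster reasoned that the reaction would run uphill. It thought that H9 would stand roughly midway between C9 and C8. The forecaster concluded that the transition state would be central.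

The calculation locates a saddle point with a single imaginary frequency of 1469i cm-1, and the path runs in one stage. That motion is shared out among the bonds that form and break: O6-H6 makes up 32% of the stretching of the four forming and breaking bonds in the imaginary mode, and H6-O2 makes up 30% of the stretching of the four forming and breaking bonds in the imaginary mode. On the carbon side, H9-C9 makes up 19% of the stretching of the four forming and breaking bonds in the imaginary mode, and H9-C8 makes up 19% of the stretching of the four forming and breaking bonds in the imaginary mode.

The transfer of H9 starts at C9, where partner A has an H9-C9 distance of 1.11 Å at the reactant end of the path, and the optimised saddle point has an H9-C9 distance of 1.34 Å at the transition state. The forecast of 1.38 Å for H9-C9 is 0.04 Å longer than the calculated value and counts as a hit. The hydroxyl group of partner A enters with an O6-H6 distance of 0.97 Å at the reactant end of the path, and the saddle point shows an O6-H6 distance of 1.21 Å at the transition state. The forecast of 1.15 Å for O6-H6 is 0.06 Å shorter than the calculated value and counts as a hit. On the receiving atoms, the saddle point has an H9-C8 distance of 1.34 Å and an H6-O2 distance of 1.18 Å. These contacts end as an H9-C8 distance of 1.11 Å at the product end of the path and an H6-O2 distance of 0.97 Å.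

Bond orders are Wiberg bond orders in the IAO basis and charges are IAO charges, at B3LYP-D3(BJ)/def2-SVP. Among the forming bonds, the bond order of H9-C8 at the transition state, 0.46, and that of H6-O2, 0.45, are about the same. Among the breaking bonds, the bond order of H9-C9 at the transition state, 0.47, and that of O6-H6, 0.42, are about the same. The carbon-oxygen bonds of the two partners show C9-O6 with a bond order of 1.35 at the transition state and C8-O2 with a bond order of 1.31. Measured along the path, H9-C8 has made 49% of its change in bond order, and H6-O2 has made 51% of its change in bond order. On the side of partner A, H9-C9 has made 51% of its change in bond order, and O6-H6 has made 50% of its change in bond order. On average the four forming and breaking bonds stand at 50% of their change in bond order, and H9-C8, H6-O2, H9-C9 and O6-H6 are about equally far along at the transition state. As for the look of the saddle point, the blind forecast that the transition state would be central holds: the transition state is central.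

On charge, partner A has given up 0.21 e of charge at the transition state, and partner B has taken up 0.21 e of charge at the transition state. The carbonyl oxygen goes from a charge of -0.37 e on O2 at the reactant end of the path to a charge of -0.47 e on O2 at the transition state. The oxygen of partner A goes from a charge of -0.55 e on O6 at the reactant end of the path to a charge of -0.47 e on O6 at the transition state.

The energies come next. Energies are given in free energy (low modes after Grimme, 1 M) at ωB97M-V/def2-TZVP//B3LYP-D3(BJ)/def2-SVP in the gas phase, unless something else is named, and a barrier is counted from the complex of the two partners. Bringing each partner into its saddle-point shape has a price. The electronic distortion energy of partner B at B3LYP-D3(BJ)/def2-SVP in the gas phase, 14.8 kcal/mol, is smaller than that of partner A, 49.2 kcal/mol. Against this stands an electronic interaction energy of -44.6 kcal/mol between the two distorted partners at the transition state at B3LYP-D3(BJ)/def2-SVP in the gas phase. The frontier orbitals of the pair include the HOMO of partner A at -7.3 eV at B3LYP-D3(BJ)/def2-SVP and the LUMO of partner B at -0.9 eV at B3LYP-D3(BJ)/def2-SVP. The gap from the HOMO of partner A to the LUMO of partner B at B3LYP-D3(BJ)/def2-SVP, 6.4 eV, is smaller than the gap from the HOMO of partner B to the LUMO of partner A at B3LYP-D3(BJ)/def2-SVP, 8.5 eV.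

How high is the climb? On the geometries optimised at B3LYP-D3(BJ)/def2-SVP, the saddle point's and those of the minima on both sides, the barrier in free energy (low modes after Grimme, 1 M) above the complex of the two partners in the gas phase comes to 29.2 kcal/mol at B3LYP-D3(BJ)/def2-SVP, 30.6 kcal/mol at B3LYP-D3(BJ)/def2-TZVP, 26.4 kcal/mol at PBE0-D3(BJ)/def2-SVP, 33.7 kcal/mol at ωB97X-D/6-311+G(d,p) and 34.2 kcal/mol at ωB97M-V/def2-TZVP. The blind forecast of 40.0 kcal/mol for the barrier in free energy (low modes after Grimme, 1 M) above the complex of the two partners at ωB97M-V/def2-TZVP//B3LYP-D3(BJ)/def2-SVP in the gas phase lies 5.8 kcal/mol over the calculated value.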